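Note for later, starting with the groups in the drawing of `CC(C)O[C:1]1=[CH:9][C@H:2]2[CH2:10][CH2:5][C@@H:11]1[C:4](C#N)=[C:8]2C#N>>CC(C)O[c:1]1[cH:9][cH:2][c:8](C#N)[c:4](C#N)[cH:11]1.[CH2:10]=[CH2:5]`: the two carbons that give up a bond, C2 and C11, each carry one hydrogen. C2 has C8 as a neighbour, which bears a cyano group, and C9, which bears a hydrogen. C11 has C4 as a neighbour, which bears the other cyano group, and C1, which bears an isopropoxy group through its oxygen. The step drawn here, read from left to right, is a retro-Diels-Alder loss of an alkene from a bicyclooctadiene to an arene.

The left side is one molecule, `CC(C)O[C:1]1=[CH:9][C@H:2]2[CH2:10][CH2:5][C@@H:11]1[C:4](C#N)=[C:8]2C#N`, with C2 and C11 as bridgeheads joined by three two-carbon bridges. One bridge is the double-bonded pair C9 and C1. Another is the double-bonded pair C8 and C4. The third is the saturated pair C10 and C5, two methylene carbons. The right side has two molecules.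

On the product side, C2-C10 is gone, and C11-C5 is gone as well. The methylene pair leaves as ethene, `[CH2:10]=[CH2:5]`. C5-C10 rises to a double bond.

The six carbons left behind form the ring of `CC(C)O[c:1]1[cH:9][cH:2][c:8](C#N)[c:4](C#N)[cH:11]1`, a benzene ring with three substituents. C2-C9, C2-C8, C1-C11 and C11-C4 gain double-bond character. C9-C1 and C4-C8, drawn double on the left, stand as ring bonds of the arene on the right. The two cyano groups sit on adjacent ring carbons, C8 and C4. The isopropoxy-bearing C1 stands para to C8 and meta to C4, with C11 between C1 and C4.

The comparison is of electronic energies in the gas phase; both levels are run on one set of geometries, from B3LYP-D3(BJ)/def2-SVP; each reaction energy is taken between the separate, relaxed molecules of the two sides. This step's reaction energy reads 3.3 kcal/mol at M06-2X/def2-TZVP and 6.7 kcal/mol at ωB97M-V/def2-TZVP: the reaction energy shifts by +3.4 kcal/mol. For this class (149 counted steps), the median shift is +3.3 kcal/mol, with eight of ten between +2.9 kcal/mol and +3.8 kcal/mol; this step, one of those counted, lies inside that span. As to a further step of the class, the reaction energy at ωB97M-V/def2-TZVP is estimated as the one at M06-2X/def2-TZVP plus 3.3 kcal/mol, allowing 0.5 kcal/mol (how far the span above reaches from its median); the margin tells how well the one level can stand in for the other in this class, not how accurate either is. This step by the rule: 3.3 kcal/mol plus 3.3 kcal/mol comes to 6.6 kcal/mol, against 6.7 kcal/mol at ωB97M-V/def2-TZVP; 0.1 kcal/mol apart, inside the margin.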